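How far apart do this step's barriers lie in two kinds of calculation on one set of geometries, and what do I allow for on a next step like it?

Begin with the groups on the reacting atoms in `N[CH:6]1[O:1][C:8](=O)N[CH2:7]1>>N[CH:6]=[O:1].O=[C:8]1N[CH2:7]1`: C6 carries an amino group and one hydrogen, C7 is a methylene carbon bonded to the ring nitrogen, C8 is a carbonyl carbon bonded to that same nitrogen, and O1 bridges C6 and C8. The steps classed with this one are steps that start from one molecule, taken from two public data sets and computed anew; they share one pattern of bonds with it: a carbon-carbon bond forms, a carbon-carbon bond breaks, a carbon-oxygen bond breaks and a carbon-oxygen single bond becomes a double bond. In the steps of one class the same bonds change and the same ones share an atom; the members have at most 10 non-hydrogen atoms.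

The reactant, `N[CH:6]1[CH2:7]N[C:8](=O)[O:1]1`, is a cyclic carbamate whose ring has five atoms. Two ring bonds break, C6-C7 and C8-O1. C6-O1 rises to a double bond. The fragment holding C6 is formamide, `N[CH:6]=[O:1]`, where C6 now bears the amino group, the hydrogen and the doubly bonded O1. C7-C8 forms, and this new bond closes a ring of three atoms with the nitrogen. That second product, `O=[C:8]1[CH2:7]N1`, is an aziridinone, in which the carbonyl carbon C8 is now bonded to C7 in place of O1. At the saddle point, C6, C7, C8 and O1 form a ring of four atoms.

Gas phase, electronic energies, barriers from the minimum at the reactant end of the path; the geometries come from B3LYP-D3(BJ)/def2-SVP. +0.4 kcal/mol: by so much this step's barrier moves from B3LYP/def2-SVP, 92.3 kcal/mol, to B3LYP-D3(BJ)/def2-SVP, 92.7 kcal/mol. Over 107 steps of the class, computed alike, that change has a median of -1.2 kcal/mol; its middle eight tenths run from -2.2 kcal/mol to -0.3 kcal/mol: this step lies over the upper end of that span. Take the barrier at B3LYP/def2-SVP of a next step computed alike and add the median of its class; the barrier at B3LYP-D3(BJ)/def2-SVP should lie within 1.0 kcal/mol of that: in the class itself that held for eight of ten or more of the steps. With nothing added this step's barriers at B3LYP/def2-SVP and at B3LYP-D3(BJ)/def2-SVP lie 0.4 kcal/mol apart; the sum with the median, 91.1 kcal/mol, is 1.6 kcal/mol off, outside the allowance; on this step the median added makes the miss larger, not smaller. This step is one of the 107 steps counted.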